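Which bonds have to be made and broken in this step, `C[C:5]([CH3:3])=[CH:1][CH-:9][N+:7]#[C:6]CC#N>>C[C:5](=[CH2:3])/[CH:1]=[CH:9]\[N:7]=[CH:6]\CC#N`, and what does each side look like?

The step drawn here, read from left to right, is a [1,6] shift of hydrogen from a methyl group, cis to the dipole on the far carbon of the vinyl group, to the nitrile carbon of a C-vinyl nitrile ylide, giving a 2-azatriene.

H3-C6 is the one bond to make and H3-C3 the one bond to break, and the same hydrogen, H3, stands in both. On the left is `C[C:5]([CH3:3])=[CH:1][CH-:9][N+:7]#[C:6]CC#N`, an open chain with formal charges on two neighbouring atoms: minus on C9, plus on N7. N7 is joined to C6 by a triple bond on this side, and C6 has no hydrogen and carries a cyanomethyl group. C3 is a methyl carbon, one of two methyl groups on C5, and it holds H3. C5 and C1 are joined by a double bond.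

On the right is `[CH2:3]=[C:5](C)/[CH:1]=[CH:9]\[N:7]=[CH:6]\CC#N`, an open chain with no formal charge on any atom. C3 is now a methylene end, as C3-C5 rises to a double bond. C1-C9 rises to a double bond too, drawn cis, with C5 and N7 on the same side of it, and C5-C1 drops to a single bond. N7 and C6 are joined by a double bond on this side. C6 bears the former H3 as its one hydrogen, with H3 on the same side of that double bond as C9 and the cyanomethyl group opposite.

Throughout this class one molecule becomes another; the level is B3LYP-D3(BJ)/def2-SVP in the gas phase, for geometries and harmonic frequencies too; for both reaction energies the reactant side's energy is taken off the product side's: a difference between the reactant and the product, each at its lowest located minimum; each species counts as an ideal gas at 1 atm, 298.15 K; what is called the entropy term is minus the temperature times the change of entropy: plus where entropy is lost, minus where it is gained. This step's reaction energy is -21.4 kcal/mol in electronic energy and -19.6 kcal/mol in free energy: a correction of +1.8 kcal/mol. As many molecules come out as went in, so free motion is neither won nor lost to speak of: the entropy term alone comes to +1.3 kcal/mol; the remaining +0.5 kcal/mol of the correction comes from zero-point energy and thermal enthalpy. Class aside, over 17,607 computed steps in which one molecule becomes another, none larger than 26 non-hydrogen atoms, the corrections centre on a median of +0.1 kcal/mol, with four in five between -1.6 kcal/mol and +3.1 kcal/mol; for any such step of a class not counted here the rule by the count of molecules lets the electronic reaction energy stand as the estimate; margin 3.0 kcal/mol. Counting this class alone, 166 steps give a median correction of +2.2 kcal/mol, four in five between +1.3 kcal/mol and +3.2 kcal/mol; this step lies inside that range. Knowing the class sharpens the estimate: add 2.2 kcal/mol to the electronic reaction energy of a further step to reach the one in free energy, margin 1.0 kcal/mol (that range's widest reach from the median: at least four in five of the counted corrections are inside that margin); a margin here is on the correction alone, not on the reaction energy's own accuracy. Here the rule by the count of molecules leaves -21.4 kcal/mol as it stands, and the calculation gives -19.6 kcal/mol: a gap of 1.8 kcal/mol, inside that rule's margin of 3.0 kcal/mol. With the class known, -21.4 kcal/mol plus 2.2 kcal/mol comes to -19.2 kcal/mol, which leaves 0.4 kcal/mol to the computed -19.6 kcal/mol, inside the class's margin of 1.0 kcal/mol; the nearer estimate is the class's.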